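We have two bonds to make, and they are labelled on the board: `C=C[N:4]=[N+:3]=[N-:6].CN(C)[C:2]#[C:5]C>>C=C[n:4]1[n:3][n:6][c:2](N(C)C)[c:5]1C`. N4-C5 is a new bond and N6-C2 is a new bond, and the drawing shows nothing that breaks outright. N4 carries the vinyl group, N6 is the end nitrogen of the chain, and N3 stands between them. On the other partner, C2 carries the dimethylamino group and C5 carries the methyl group. So N4 has to reach C5, N6 has to reach C2, and the product ring closes with five atoms: N4, N3, N6, C2 and C5. The step drawn here, read from left to right, is a 1,3-dipolar cycloaddition of an azide to an alkyne.

We found the saddle point and the minima on both sides by optimising at B3LYP-D3(BJ)/def2-SVP, and we keep those geometries throughout. Every other level we write on the board today is a single point on them. So what do we want to ask? How high is the saddle point above the complex of the two partners? How large is the reaction energy? And how far do those numbers differ when we change the level and leave the geometries alone? Let us fix our terms before we write anything down. The setting, unless another is named: electronic energy, B3LYP-D3(BJ)/def2-SVP, the gas phase, with a barrier measured from the complex of the two partners.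

We begin with the saddle point as it was found, which carries a 23.4 kcal/mol barrier at B3LYP-D3(BJ)/def2-SVP in the gas phase, in electronic energy, above the complex of the two partners. For the whole step we write a reaction energy of -65.9 kcal/mol at B3LYP-D3(BJ)/def2-SVP in the gas phase, in electronic energy, between the minima at the two ends of the path next to it.

Now we go through the names on the board one after another, opening with the two levels whose names begin like that of the geometry's own. The first of them gives a 21.9 kcal/mol barrier at B3LYP/6-31G(d)//B3LYP-D3(BJ)/def2-SVP in the gas phase, in electronic energy, above the complex of the two partners. Next to that barrier we write a reaction energy of -67.1 kcal/mol at B3LYP/6-31G(d)//B3LYP-D3(BJ)/def2-SVP in the gas phase, in electronic energy, between the minima at the two ends of the path. From B3LYP-D3(BJ)/def2-SVP to B3LYP/6-31G(d)//B3LYP-D3(BJ)/def2-SVP the barrier, counted from the complex of the two partners, falls by 1.5 kcal/mol; both barriers are in electronic energy in the gas phase.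

The second of them carries a 25.1 kcal/mol barrier at B3LYP-D3(BJ)/def2-TZVP//B3LYP-D3(BJ)/def2-SVP in the gas phase, in electronic energy, above the complex of the two partners. Beside it goes a reaction energy of -60.4 kcal/mol at B3LYP-D3(BJ)/def2-TZVP//B3LYP-D3(BJ)/def2-SVP in the gas phase, in electronic energy, between the minima at the two ends of the path. From B3LYP-D3(BJ)/def2-SVP to B3LYP-D3(BJ)/def2-TZVP//B3LYP-D3(BJ)/def2-SVP the barrier, counted from the complex of the two partners, rises by 1.7 kcal/mol; both barriers are in electronic energy in the gas phase.

Another functional name comes up next, on the basis set of the geometry's own level. Here the saddle point carries a 23.6 kcal/mol barrier at PBE0-D3(BJ)/def2-SVP//B3LYP-D3(BJ)/def2-SVP in the gas phase, in electronic energy, above the complex of the two partners. For the whole step we note a reaction energy of -75.1 kcal/mol at PBE0-D3(BJ)/def2-SVP//B3LYP-D3(BJ)/def2-SVP in the gas phase, in electronic energy, between the minima at the two ends of the path. From B3LYP-D3(BJ)/def2-SVP to PBE0-D3(BJ)/def2-SVP//B3LYP-D3(BJ)/def2-SVP the barrier, counted from the complex of the two partners, moves by 0.2 kcal/mol: the two values count as about the same; both barriers are in electronic energy in the gas phase.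

The last name on the board comes with two basis sets, and we take them one at a time. The first entry is a 27.9 kcal/mol barrier at M06-2X/6-31G(d)//B3LYP-D3(BJ)/def2-SVP in the gas phase, in electronic energy, above the complex of the two partners, and we pair it with a reaction energy of -72.3 kcal/mol at M06-2X/6-31G(d)//B3LYP-D3(BJ)/def2-SVP in the gas phase, in electronic energy, between the minima at the two ends of the path. From B3LYP-D3(BJ)/def2-SVP to M06-2X/6-31G(d)//B3LYP-D3(BJ)/def2-SVP the barrier, counted from the complex of the two partners, rises by 4.5 kcal/mol; both barriers are in electronic energy in the gas phase. The second entry is a 31.4 kcal/mol barrier at M06-2X/def2-TZVP//B3LYP-D3(BJ)/def2-SVP in the gas phase, in electronic energy, above the complex of the two partners, and we pair it with a reaction energy of -65.1 kcal/mol at M06-2X/def2-TZVP//B3LYP-D3(BJ)/def2-SVP in the gas phase, in electronic energy, between the minima at the two ends of the path. From B3LYP-D3(BJ)/def2-SVP to M06-2X/def2-TZVP//B3LYP-D3(BJ)/def2-SVP the barrier, counted from the complex of the two partners, rises by 8.0 kcal/mol; both barriers are in electronic energy in the gas phase.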